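`[CH:7]#[N+:8][S-:5].COC[C:9](c1ncco1)=[O:6]`

Two groups flank the carbonyl carbon C9 of the ketone in this reaction, and a single hydrogen sits on the carbon end C7 of its partner: `[CH:7]#[N+:8][S-:5].COC[C:9](c1ncco1)=[O:6]>>COC[C@:9]1(c2ncco2)[CH:7]=[N:8][S:5][O:6]1`. As drawn, from left to right, this step is a 1,3-dipolar cycloaddition of a nitrile sulfide to a carbonyl group. This way round is one of two ways in which these two partners could add; calculation alone does not settle which way such partners take in an experiment.

The ketone `COC[C:9](=[O:6])c1ncco1` has a methoxymethyl group on one side of C9 and an oxazole ring on the other, joined through the ring carbon that lies between the ring nitrogen and the ring oxygen. C9 is double-bonded to O6. The partner `[CH:7]#[N+:8][S-:5]` is a chain of three heavy atoms: C7 carries its hydrogen and a triple bond to N8, N8 bears the formal positive charge, and S5, at the other end, bears the formal negative charge. Two bonds form: C7-C9 joins the carbon end of the chain to the carbonyl carbon, and S5-O6 joins the sulfur end to the carbonyl oxygen. C9-O6 drops to a single bond, and C7-N8 drops to a double bond. The product `COC[C@:9]1(c2ncco2)[CH:7]=[N:8][S:5][O:6]1` holds a new five-membered ring of C9, C7, N8, S5 and O6, and the formal charges on N8 and S5 are gone. C9 now bears four different groups and is drawn with one defined configuration.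

The two barriers told here count from the separated molecules; in this class two molecules meet at the saddle point; all at B3LYP-D3(BJ)/def2-SVP, geometries and harmonic frequencies too, as ideal gases at 298.15 K and 1 atm each. To reach a free energy of activation the electronic barrier is corrected for zero-point energy, for thermal enthalpy and, through minus the temperature times its change, for entropy. The electronic barrier of this step, 11.4 kcal/mol, becomes 24.0 kcal/mol in free energy: the correction amounts to +12.6 kcal/mol. At the saddle point the two partners travel and tumble as one body; the free motion that is lost shows in the entropy term, +12.1 kcal/mol by itself. Four in five of 52 counted steps of the class show a correction from +12.3 kcal/mol to +15.1 kcal/mol, median +13.8 kcal/mol; this step's correction lies inside that range. On a further step of the class add 13.8 kcal/mol to the electronic barrier and keep a margin of 1.5 kcal/mol: that held in at least four of five counted steps. This step's own sum, 25.2 kcal/mol, misses the computed 24.0 kcal/mol by 1.2 kcal/mol: inside the margin.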